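A: Start from the drawing, `[H]/[N:8]=[NH+:4]\[C:3](O)=[CH:5]/[CH-:9]C`. C3 carries a hydroxyl group and sits between N4 and C5. N4 bears the formal positive charge and one hydrogen, and it is drawn with a double bond to N8, which has a hydrogen of its own. C9, at the other end of the chain, holds the formal negative charge and a methyl group.

B: And the product?

A: It is `C[CH:9]1[NH:8][NH:4][C:3](O)=[CH:5]1`. The two chain ends meet: C9-N8 forms, and both formal charges are gone in the drawing. N4-N8 drops to a single bond. The hydroxyl group stays on C3 and the methyl group on C9.

B: How many atoms take part at the saddle point?

A: Five: C9, C5, C3, N4 and N8 form the ring of reacting atoms there.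

B: Where do the geometries come from?

A: The saddle point and the minima on both sides were optimised at B3LYP-D3(BJ)/def2-SVP; the other levels are single points on those structures.

B: Then two things are open. How high is the climb, and how does the number move when the level changes? State the convention before any energy.

A: The convention is this: unless something else is named, an energy here is an electronic energy at B3LYP-D3(BJ)/def2-SVP in the gas phase, and a barrier is counted from the minimum at the reactant end of the path.

B: Shifts before barriers, please. What does the first of the other levels do?

A: Set against B3LYP-D3(BJ)/def2-SVP, M06-2X/def2-TZVP//B3LYP-D3(BJ)/def2-SVP moves the barrier, counted from the minimum at the reactant end of the path, by 0.5 kcal/mol, which counts as about the same, both in electronic energy in the gas phase.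

B: And the second one?

A: Set against B3LYP-D3(BJ)/def2-SVP, ωB97M-V/def2-TZVP//B3LYP-D3(BJ)/def2-SVP lowers the barrier, counted from the minimum at the reactant end of the path, by 1.6 kcal/mol, both in electronic energy in the gas phase.

B: Now the barriers themselves, in the same order of levels.

A: The calculation gives them side by side: with the saddle point and the minima on both sides kept as optimised at B3LYP-D3(BJ)/def2-SVP, the barrier in electronic energy above the minimum at the reactant end of the path in the gas phase comes to 15.4 kcal/mol at B3LYP-D3(BJ)/def2-SVP, 15.9 kcal/mol at M06-2X/def2-TZVP and 13.8 kcal/mol at ωB97M-V/def2-TZVP.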